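`C[C:6]1=[C:4](c2ccco2)[CH2:8][O:2][S@@:5](=O)[CH2:1]1`

I begin with the ring. It has six atoms, and I walk round it in the drawing: C1, S5, O2, C8, C4, C6, and back to C1. Here is the step: `C[C:6]1=[C:4](c2ccco2)[CH2:8][O:2][S@@:5](=O)[CH2:1]1>>C[C:6]([C:4](c1ccco1)=[CH2:8])=[CH2:1].O=[S:5]=[O:2]`. The step drawn here, read from left to right, is a retro-hetero-Diels-Alder loss of sulfur dioxide from a sultine to a diene.

So the sultine is `C[C:6]1=[C:4](c2ccco2)[CH2:8][O:2][S@@:5](=O)[CH2:1]1`, and the two molecules on the right are the diene `[CH2:1]=[C:6](C)[C:4](=[CH2:8])c1ccco1` and sulfur dioxide, `O=[S:5]=[O:2]`. I take stock of the ring bond by bond. S5 is bonded to C1 and to O2, and it also carries a doubly bonded oxygen outside the ring. O2 is bonded to C8, a methylene carbon. C8 is bonded to C4, and C4 carries the furan ring. C4 is doubly bonded to C6, and C6 carries a methyl group. C6 is bonded to C1, the other methylene carbon.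

Now the changes. Two bonds break: C1-S5 and C8-O2. C6-C4 drops to a single bond. C1-C6 rises to a double bond. C4-C8 rises to a double bond. O2-S5 rises to a double bond. S5 leaves with both its oxygens, O2 and the outer one. So the ring opens at two places and comes apart into two molecules.

That much I can read from the drawing. Energies and bond orders have to come from the calculation. The level is B3LYP-D3(BJ)/def2-SVP in the gas phase, the energies are given in electronic energy and a barrier is counted from the minimum at the reactant end of the path, unless something else is named. The transition state computed for this step is the exo one. The bond orders are of Wiberg's kind, in the IAO basis.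

I start at the reactant end and watch C1-S5 and C8-O2. 3% into the stretch of the path in which the bonds change, the electronic energy at B3LYP-D3(BJ)/def2-SVP in the gas phase stands at 3.9 kcal/mol above the minimum at the reactant end of the path; C1-S5 is 2.01 Å long (bond order 0.73), C8-O2 is 1.45 Å long (0.91).

Next I want the top of the climb. Where does the transition state lie? 44% of the stretch of the path in which the bonds change lies before the transition state. How far have the bond changes come there? Judged by how far the bond changes have come at the transition state, 57% on average (under 40% early, over 60% late), the transition state is central; the per cent of the stretch says where it lies on the way, which is another measure. Along the path the bonds change in one stage.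

How high is the barrier? The calculation gives a barrier that comes to 20.8 kcal/mol in electronic energy above the minimum at the reactant end of the path at B3LYP-D3(BJ)/def2-SVP in the gas phase. Beside it stands a barrier that comes to 26.1 kcal/mol in electronic energy above the minimum at the reactant end of the path at ωB97M-V/def2-TZVP//B3LYP-D3(BJ)/def2-SVP in the gas phase.

I return to C1-S5 and C8-O2. 75% into the stretch of the path in which the bonds change, the electronic energy at B3LYP-D3(BJ)/def2-SVP in the gas phase stands at 15.2 kcal/mol above the minimum at the reactant end of the path; C1-S5 is 2.61 Å long (bond order 0.16), C8-O2 is 2.39 Å long (0.10). At 75% of that stretch the path is not yet at its end: the energy there lies 7.3 kcal/mol above the minimum at the product end of the path. For the step I note a reaction energy of 7.9 kcal/mol in electronic energy between the minima at the two ends of the path at B3LYP-D3(BJ)/def2-SVP in the gas phase.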